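Come to the board with me and look at this reaction: `[H]/[N:6]=[CH:7]/C(=O)O.O=[CH:9]O>>O=C(O)[CH2:7][NH:6][C:9](=O)O`. What comes to mind on first seeing these structures? The forecaster reasoned that this should be a four-center addition across the double bond between N6 and C7. Now let us sort out who is who. Partner A is `O=[CH:9]O`, which bears H9 and C9, and partner B is `[H]/[N:6]=[CH:7]/C(=O)O`, which bears N6 and C7. You can read the changes off the drawing. Two bonds form, C7-H9 and N6-C9, one bond breaks, C9-H9, and C7-N6 drops to a single bond. The reacting atoms C7, H9, C9 and N6 form a ring of four atoms at the transition state.

How high should the barrier be? The forecaster reasoned that a four-center arrangement would make such a thermal addition costly. What should help? The forecaster argued that the acid group on C7 should make C7 a good acceptor for a hydrogen with hydride-like character. It reasoned that the two oxygens on C9 should ease the departure of H9. It thought that the lone pair of N6 could attack C9 in the same motion. And what should hurt? The forecaster judged that an unprotonated nitrogen would leave C7 a poorer target than an iminium carbon. It argued that the four-center geometry would force poor overlap for the moving hydrogen. The forecaster concluded that the cost should outweigh the help.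

Where should H9 sit at the top? The forecaster reasoned that C7 and C9 should hold H9 about equally well. H9 should then sit roughly midway between them, with C9-H9 expected to be a little shorter than C7-H9. The forecaster concluded that the transition state would be central.

Now to the calculation, one item at a time. What kind of path do you get? The path has a single stage, and the saddle point carries a single imaginary frequency of 1408i cm-1.

Take the bond that breaks. The path starts with C9-H9 measuring 1.11 Å at the reactant end of the path, and the saddle point has C9-H9 measuring 1.30 Å at the transition state. The forecast of 1.34 Å for C9-H9 came out 0.04 Å too long, which counts as a hit.

Next, the bond that receives the hydrogen. The path ends with C7-H9 measuring 1.10 Å at the product end of the path, and the saddle point has C7-H9 measuring 1.54 Å at the transition state. For this forming bond, the forecast of 1.42 Å for C7-H9 came out 0.12 Å too short.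

The third bond of the ring comes next. The optimised structure has N6-C9 measuring 1.76 Å, and the path closes with N6-C9 measuring 1.37 Å at the product end of the path.

What carries the motion across the top? Of the stretching of the three forming and breaking bonds in the imaginary mode, C7-H9 makes up 53%. For the remaining two bonds, of the stretching of the three forming and breaking bonds in the imaginary mode, C9-H9 makes up 41%, and of the stretching of the three forming and breaking bonds in the imaginary mode, N6-C9 makes up 6%.

You need one convention for the next questions: bond orders are Wiberg bond orders in the IAO basis and charges are IAO charges, at B3LYP-D3(BJ)/def2-SVP. At the saddle point you find C7-H9 with a bond order of 0.28 at the transition state, N6-C9 with a bond order of 0.54 and C9-H9 with a bond order of 0.50. Put these on a scale from one end of the path to the other. C7-H9 has made 31% of its change in bond order, N6-C9 has made 47% of its change in bond order, and C9-H9 has made 44% of its change in bond order. N6-C9 and C9-H9 are about equally far along at the transition state. The three forming and breaking bonds have made 41% of their change in bond order on average at the transition state, and the step has a synchronicity of 0.88 at the transition state. Turning to the overall look of the saddle point, the blind forecast that the transition state would be central holds: this is a central transition state.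

Now we need energies, and here is their convention: barriers are counted from the complex of the two partners; unless something else is named they are given in electronic energy, in the gas phase, at ωB97M-V/def2-TZVP//B3LYP-D3(BJ)/def2-SVP. Which partner pays for reaching the shape of the saddle point? The electronic distortion energy of partner B at B3LYP-D3(BJ)/def2-SVP in the gas phase, 14.3 kcal/mol, is smaller than that of partner A, 33.3 kcal/mol. And the frontier orbitals of the two partners? The gap from the HOMO of partner A to the LUMO of partner B at B3LYP-D3(BJ)/def2-SVP, 6.1 eV, is smaller than the gap from the HOMO of partner B to the LUMO of partner A at B3LYP-D3(BJ)/def2-SVP, 7.5 eV. How does the step balance from end to end? The calculation places it at a reaction energy in electronic energy between the minima at the two ends of the path at ωB97M-V/def2-TZVP//B3LYP-D3(BJ)/def2-SVP in the gas phase that comes to -23.9 kcal/mol.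

So how high is the climb? Keeping the structures of the saddle point and of the minima on both sides as B3LYP-D3(BJ)/def2-SVP gave them, the barrier in electronic energy above the complex of the two partners in the gas phase is 97.2 kcal/mol at B3LYP-D3(BJ)/def2-SVP, 93.3 kcal/mol at M06-2X/def2-TZVP and 93.5 kcal/mol at ωB97M-V/def2-TZVP. The blind forecast of 36.0 kcal/mol for the barrier in electronic energy above the complex of the two partners at ωB97M-V/def2-TZVP//B3LYP-D3(BJ)/def2-SVP in the gas phase came out 57.5 kcal/mol too low.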